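What the forecaster could see was the drawing of the step and the list of bonds that change. What it could not see was any number from the calculation. The step as drawn is `COc1ccc([C:4]2=[C:5](Cl)[CH2:6][C:7](=[O:2])[CH2:9]2)cc1>>COc1ccc([C:4]([C:5](Cl)=[CH2:6])=[CH2:9])cc1.[C-:7]#[O+:2]`.

The reactant is a ketone with a five-membered ring. C7 is the carbonyl carbon, double-bonded to O2 and joined to C6 and C9. C4 bears the methoxyphenyl group, C5 bears the chlorine, and these two atoms share the ring double bond. C6-C7 and C9-C7 break, and C7 leaves with O2 as carbon monoxide. The drawn product has double bonds at C6-C5 and C4-C9 and a single bond at C5-C4. The step drawn here, read from left to right, is a cheletropic loss of carbon monoxide from a cyclic ketone to a diene.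

What should such a step cost? The forecaster reasoned that two carbon-carbon single bonds would be lost, with only the conjugation of a diene and the strong triple bond of carbon monoxide gained in return. The aryl group on C4 and the chlorine on C5 were expected to stabilise the radical or allylic character developing there, and so to lower the barrier against the unsubstituted parent.

What should the two breaking bonds look like at the top? The forecaster reasoned that the aryl group would stabilise that character better than chlorine. C9-C7 should therefore be the longer bond at the transition state, and C6-C7 should be the shorter.

Where on the path should the transition state lie? The forecaster concluded that it would be late, since the step would cost energy overall and the diene would be largely formed by then.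

Now the energies. Energies are given in electronic energy at B3LYP-D3(BJ)/def2-TZVP//B3LYP-D3(BJ)/def2-SVP in the gas phase, unless something else is named, and a barrier is counted from the reactant at its lowest located minimum. For the whole step the calculation has a reaction energy in electronic energy between the separate, relaxed molecules of the two sides at B3LYP-D3(BJ)/def2-TZVP//B3LYP-D3(BJ)/def2-SVP in the gas phase that comes to 26.1 kcal/mol. The climb comes out as a barrier of 53.3 kcal/mol in electronic energy above the reactant at its lowest located minimum at B3LYP-D3(BJ)/def2-TZVP//B3LYP-D3(BJ)/def2-SVP in the gas phase. The blind forecast of 48.0 kcal/mol for the barrier in electronic energy above the reactant at its lowest located minimum at B3LYP-D3(BJ)/def2-TZVP//B3LYP-D3(BJ)/def2-SVP in the gas phase lies 5.3 kcal/mol under the calculated value.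

Where do the two breaking bonds start? The ring of the reactant has C6-C7 measuring 1.53 Å at the reactant end of the path and C9-C7 measuring 1.53 Å. And at the top of the climb? The optimised structure has C6-C7 measuring 2.16 Å at the transition state. The forecast of 2.05 Å for C6-C7 is 0.11 Å shorter than the calculated value and counts as a hit. The other breaking bond is C9-C7 measuring 2.09 Å. The forecast of 2.30 Å for C9-C7 is 0.21 Å longer than the calculated value. C9-C7 at the transition state, 2.09 Å, is shorter than C6-C7, 2.16 Å. The blind forecast that C9-C7 would be the longer bond does not hold.

Next comes the state of the bonds themselves. The charges are IAO charges and the bond orders are of Wiberg's kind, in the IAO basis, at B3LYP-D3(BJ)/def2-SVP. The two breaking bonds appear as C6-C7 with a bond order of 0.39 at the transition state and C9-C7 with a bond order of 0.43. The carbon chain of the diene shows C6-C5 with a bond order of 1.42, C4-C9 with a bond order of 1.37 and C5-C4 with a bond order of 1.34. The departing fragment shows C7-O2 with a bond order of 2.25. Its carbon C7 carries 0.40 e on C7 at the reactant end of the path and 0.21 e on C7 at the transition state.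

How far have the breaking bonds come? C6-C7 has made 60% of its change in bond order, and C9-C7 has made 56% of its change in bond order. C6-C7 and C9-C7 are about equally far along at the transition state. Along the path the bonds change in one stage. On average the two breaking bonds stand at 58% of their change in bond order at the transition state. The blind forecast that the transition state would be late does not hold: the saddle point is central.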